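Note to self, on what "the barrier" means when one saddle point gets quoted several ways. The drawing: `Fc1cc(ccc1OC)-c1cc2c(CC[N:1]([C@H]3C[C@@H](N=C=S)C3)C2)cc1.[CH3:5][Cl:3]>>COc1ccc(-c2ccc3c(c2)C[N@@+:1]([C@H]2C[C@@H](N=C=S)C2)([CH3:5])CC3)cc1F.[Cl-:3]`. N1 carries three carbon groups: a methylene attached to the fused benzene ring, a further ring methylene, and a cyclobutane carbon whose ring also bears the isothiocyanate group. C5 is a methyl carbon with Cl3 on it. On the right side N1 has four carbons and a formal positive charge, and Cl3 stands alone as chloride. N1-C5 forms and C5-Cl3 breaks. In kind, the step is a substitution of halide by a tertiary amine.

How high is this saddle point? Does that number stay put when the kind of energy changes? And how much hangs on the zero of the count?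

Convention for these notes: the zero is the isolated molecules, in gas-phase electronic energy, except where stated. Behind energies and structures stands a neural network potential named OrbMol v2. The two reactants face a barrier of 28.2 kcal/mol above the isolated molecules, in electronic energy. The path started from a single initial conformer.

Next kind of energy. Low modes after Grimme: each vibration's entropy is placed between that of a harmonic oscillator and that of a free rotor, the softer the vibration the closer to the rotor, while zero-point energy and enthalpy stay harmonic. With that treatment the computation gives a barrier of 41.4 kcal/mol above the isolated molecules, in free energy (298 K, 1 atm, low modes after Grimme). In free energy, the barrier from the separate molecules is 13.2 kcal/mol higher than in electronic energy.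

Now the zero. Two partners offer two: the separate molecules, or the minimum they form with each other. Back in electronic energy, the second zero gives a barrier of 31.9 kcal/mol above the two partners' complex, in electronic energy. Counting from the partners' complex instead of the separate molecules adds 3.7 kcal/mol to the electronic barrier. In free energy, the same zero comes with a barrier of 35.8 kcal/mol above the complex of the two partners, in free energy. The potential mimics ωB97M-V with def2-TZVPD.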